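`O[CH:7]=[CH2:3].CN(C)[CH:5](O)[OH:1]`

Student: How high is the barrier for this hydrogen transfer, and what does the number depend on?

Let us begin with the ring of atoms in which the bonds change. At the saddle point the reacting atoms form a ring of six: C5, O1, H1, C3, C7 and H5. Read it off the two molecules. One is `O[CH:7]=[CH2:3]`, with a hydroxyl group on C7 and a methylene end at C3. The other is `CN(C)[CH:5](O)[OH:1]`, where C5 carries a dimethylamino group, two hydroxyl groups and the hydrogen H5; O1 belongs to one of those hydroxyl groups and holds H1.

Two hydrogens change hands in the same step. H5-C5 breaks and C7-H5 forms. H1-O1 breaks and C3-H1 forms. Around them, C5-O1 rises to a double bond and C7-C3 drops to a single bond. What leaves the ring is `CN(C)C(=O)O` and `CCO`.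

Now to your question. A barrier always belongs to some level of theory. The saddle point and the minima on both sides were optimised at B3LYP-D3(BJ)/def2-SVP; every other level is a single point on those same geometries. What does each of the other levels give for this barrier? What does each give for the reaction energy? And by how much does each barrier differ from that of the geometry's own level?

One convention before any energy: what follows is electronic energy at B3LYP-D3(BJ)/def2-SVP in the gas phase wherever nothing else is named, with each barrier counted from the separated molecules.

For the height of the saddle point, on the geometries optimised at B3LYP-D3(BJ)/def2-SVP, the saddle point's and those of the minima on both sides, the barrier in electronic energy above the separated molecules in the gas phase comes to 25.1 kcal/mol at B3LYP-D3(BJ)/def2-SVP, 30.3 kcal/mol at B3LYP/def2-SVP, 36.5 kcal/mol at M06-2X/def2-TZVP and 35.6 kcal/mol at ωB97M-V/def2-TZVP.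

The reaction energies have a paragraph of their own. At the geometry's own level the calculation finds a -38.7 kcal/mol reaction energy in electronic energy between the separate, relaxed molecules of the two sides at B3LYP-D3(BJ)/def2-SVP in the gas phase. Next in the same order of levels comes a -39.3 kcal/mol reaction energy in electronic energy between the separate, relaxed molecules of the two sides at B3LYP/def2-SVP//B3LYP-D3(BJ)/def2-SVP in the gas phase. The third level yields a -34.6 kcal/mol reaction energy in electronic energy between the separate, relaxed molecules of the two sides at M06-2X/def2-TZVP//B3LYP-D3(BJ)/def2-SVP in the gas phase. The fourth yields a -35.5 kcal/mol reaction energy in electronic energy between the separate, relaxed molecules of the two sides at ωB97M-V/def2-TZVP//B3LYP-D3(BJ)/def2-SVP in the gas phase.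

That leaves the shifts of the barrier, level by level, in that order again. Set against B3LYP-D3(BJ)/def2-SVP, B3LYP/def2-SVP//B3LYP-D3(BJ)/def2-SVP raises the barrier, counted from the separated molecules, by 5.2 kcal/mol, both in electronic energy in the gas phase. Set against B3LYP-D3(BJ)/def2-SVP, M06-2X/def2-TZVP//B3LYP-D3(BJ)/def2-SVP raises the barrier, counted from the separated molecules, by 11.4 kcal/mol, both in electronic energy in the gas phase. Set against B3LYP-D3(BJ)/def2-SVP, ωB97M-V/def2-TZVP//B3LYP-D3(BJ)/def2-SVP raises the barrier, counted from the separated molecules, by 10.5 kcal/mol, both in electronic energy in the gas phase.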